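In `COC(=O)[C:2]1=[C:9](CC#N)[CH2:7][N:8]=[N:5][CH2:4]1>>COC(=O)[C:2]([C:9](CC#N)=[CH2:7])=[CH2:4].[N:8]#[N:5]` the bonds that have to break are C7-N8 and C4-N5. As drawn, from left to right, this step is a retro-Diels-Alder loss of dinitrogen from a 3,6-dihydropyridazine to a diene.

The reactant, `COC(=O)[C:2]1=[C:9](CC#N)[CH2:7][N:8]=[N:5][CH2:4]1`, is a six-membered ring of C2, C9, C7, N8, N5 and C4, with N5 and N8 joined by a double bond and a second double bond between C2 and C9. C4 and C7 are the two ring methylene carbons, each with two hydrogens, C4 bonded to N5 and C7 bonded to N8. The carbon neighbour of C4 is C2, and the carbon neighbour of C7 is C9. C2 carries the methyl ester group and C9 carries a cyanomethyl group. On the product side stand two molecules. One is the open-chain diene `[CH2:7]=[C:9](CC#N)[C:2](=[CH2:4])C(=O)OC`, in which C4 and C7 are methylene ends: C2-C4 rises to a double bond, C7-C9 rises to a double bond, and C9-C2 drops to a single bond. The other is dinitrogen, `[N:8]#[N:5]`, made of N5 and N8 alone, and the bond N5-N8, double in the ring, is triple here.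

By reaction energy is meant the difference between the separate, relaxed molecules of the two sides; one set of geometries, optimised at B3LYP-D3(BJ)/def2-SVP, serves both levels; electronic energies in the gas phase are used throughout. The reaction energy of this step is -30.5 kcal/mol at B3LYP/def2-SVP, -27.0 kcal/mol at B3LYP-D3(BJ)/def2-SVP, a shift of +3.5 kcal/mol. Within the class, over 345 counted steps, the shift has its median at +3.9 kcal/mol; +3.3 kcal/mol to +5.6 kcal/mol holds eight of ten; this step, one of those counted, lies inside that span. For a further step of this class, the estimate of the reaction energy at B3LYP-D3(BJ)/def2-SVP is the value at B3LYP/def2-SVP plus 3.9 kcal/mol; the margin is 1.7 kcal/mol, that span's farthest reach from its median; what the margin covers is the shift's spread among the counted steps, not the error of either level. For this step the rule yields -30.5 kcal/mol plus 3.9 kcal/mol, that is -26.6 kcal/mol, where B3LYP-D3(BJ)/def2-SVP gives -27.0 kcal/mol, a gap of 0.4 kcal/mol, inside the margin. B3LYP-D3(BJ)/def2-SVP puts this step's reaction energy too high: on the same geometries ωB97M-V/def2-TZVP gives -34.1 kcal/mol.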